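The forecaster had before it the drawn structures, the bonds that change, and the method to be used. It had no energy, no length and no bond order from the calculation.

What do the structures show? The reactant is `[H]/[N:4]=[C:8](/[CH2:3][C:6](N)=O)[N:1]=C` and the product is `[H]/[N:4]=[C:8](/[CH2-:3])[N+:1](=C)[C:6](N)=O`. The carbamoyl carbon C6 sits on the methylene carbon C3 in the reactant and on the nitrogen N1 in the product. C3-C6 breaks and C6-N1 forms. C3 and N1 are both joined to C8 throughout, and the reacting atoms form a ring of four atoms at the transition state. As drawn, the product carries a formal positive charge on N1 and a formal negative charge on C3, while the reactant carries none.

How did the forecast run? The forecaster reasoned that separating charges with no surroundings to steady them should place the product high above the reactant. It reasoned that the transition state should therefore look like the product. The breaking bond was expected to be stretched beyond an ordinary single bond, and the forming bond was expected to be already short. The forecaster argued that an acyl shift through a bridged arrangement would cost little of its own once the charged product is paid for. The barrier was thus expected to lie only somewhat above the cost of the product.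

How long are the two bonds at the saddle point? The optimised structure has C6-N1 at 1.64 Å at the transition state, and the forecast of 1.70 Å for C6-N1 is 0.06 Å longer than the calculated value and counts as a hit. The product end of the path has C6-N1 at 1.50 Å at the product end of the path.

The other bond starts with C3-C6 at 1.54 Å at the reactant end of the path. The saddle point shows C3-C6 at 2.13 Å at the transition state. On this length, the forecast of 2.10 Å for C3-C6 is 0.03 Å shorter than the calculated value and counts as a hit.

How far have the bonds changed there? A word on the measures comes in here: the charges are IAO charges and the bond orders are of Wiberg's kind, in the IAO basis, at B3LYP-D3(BJ)/def2-SVP. By these measures C6-N1 has covered 75% of the way to its product bond order at the transition state, and C3-C6 has covered 59% of the way to its product bond order. The two forming and breaking bonds have made 67% of their change in bond order on average. As to where the saddle point lies on the path, the blind forecast that the transition state would be late holds: this is a late transition state.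

How high is the climb? For the energies, the level is M06-2X/def2-TZVP//B3LYP-D3(BJ)/def2-SVP in the gas phase and the energies are given in electronic energy, unless something else is named; a barrier is counted from the minimum at the reactant end of the path. The two ends of the path are separated by a reaction energy in electronic energy between the minima at the two ends of the path at M06-2X/def2-TZVP//B3LYP-D3(BJ)/def2-SVP in the gas phase that comes to 47.3 kcal/mol. The calculation finds a barrier in electronic energy above the minimum at the reactant end of the path at M06-2X/def2-TZVP//B3LYP-D3(BJ)/def2-SVP in the gas phase that comes to 70.0 kcal/mol. The blind forecast of 48.0 kcal/mol for the barrier in electronic energy above the minimum at the reactant end of the path at M06-2X/def2-TZVP//B3LYP-D3(BJ)/def2-SVP in the gas phase lies 22.0 kcal/mol under the calculated value.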